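`CC[C@:6]1(C(F)(F)F)[CH2:2][C:5](=O)[O:8]1`

The bonds to be made and broken carry their labels in the reaction as drawn, C2-C5, C6-O8, C2-C6 and O8-C5: `CC[C@:6]1(C(F)(F)F)[CH2:2][C:5](=O)[O:8]1>>CC[C:6](C(F)(F)F)=[CH2:2].O=[C:5]=[O:8]`. The step drawn here, read from left to right, is a loss of carbon dioxide from a beta-lactone ([2+2] cycloreversion to an alkene). The reactant, `CC[C@:6]1(C(F)(F)F)[CH2:2][C:5](=O)[O:8]1`, contains a four-membered ring of three carbons and one oxygen. C6 is a stereocentre: besides its ring bonds to C2 and O8, it bears an ethyl group and a trifluoromethyl group. C2 is a methylene carbon with two hydrogens. C5 is the carbonyl carbon of the lactone, double-bonded to an oxygen outside the ring and single-bonded to C2 and O8. C2-C5 breaks, and C6-O8 breaks. C2-C6 rises to a double bond. The alkene `[CH2:2]=[C:6](CC)C(F)(F)F` has a methylene end at C2, while the ethyl and trifluoromethyl groups both stand on C6, which is no longer a stereocentre. O8-C5 rises to a double bond. In `O=[C:5]=[O:8]`, the second product, C5 is double-bonded to O8 and to the former carbonyl oxygen. Every structure stays as optimised in the gas phase; a solvent model changes the energy alone; a barrier is counted from the reactant at its lowest located minimum; every barrier here is an electronic energy at B3LYP-D3(BJ)/def2-SVP. This step has a barrier of 39.3 kcal/mol in the gas phase and one of 38.5 kcal/mol in a conductor-like polarizable continuum model of toluene; the shift with the change of medium is -0.8 kcal/mol. Looking at all 172 counted steps of this class, a median shift of -2.1 kcal/mol is found, and a span of -3.5 kcal/mol to -0.3 kcal/mol for eight of ten; this step belongs to those counted and lies within that span. If a further step of this class is in question, to get the barrier in the conductor-like model of toluene, take 2.1 kcal/mol off the one in the gas phase, plus or minus 1.8 kcal/mol (so far does the span reach from its median); the margin tells how well the one medium's barrier can stand in for the other's, nothing on the continuum model's accuracy; at 1.8 kcal/mol the margin is over half of the median's 2.1 kcal/mol: the rule says which way the barrier shifts rather than how far. Worked through for this step, 39.3 kcal/mol less 2.1 kcal/mol equals 37.2 kcal/mol; computed in the conductor-like model of toluene, the barrier is 38.5 kcal/mol; the gap, 1.3 kcal/mol, lies inside the margin; without the 2.1 kcal/mol of the rule the gap is 0.8 kcal/mol, the smaller of the two: here the 2.1 kcal/mol takes the estimate further off.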